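Question: for the ring-forming addition of `COC[CH:4]=[O:9]` to `[CH2:2]=[CH:6][C:5](=[CH2:7])Br`, how high is the barrier, and how does its value differ from one level of theory to another on the same optimised structures?

Two bonds have to be made: C2-C4 forms, and C7-O9 forms. None is broken outright. In the drawn structures C2-C6 drops to a single bond, C5-C7 drops to a single bond, and C4-O9 drops to a single bond, while C6-C5 rises to a double bond. With labels the step reads `Br[C:5]([CH:6]=[CH2:2])=[CH2:7].COC[CH:4]=[O:9]>>COC[C@@H:4]1[CH2:2][CH:6]=[C:5](Br)[CH2:7][O:9]1`. The bromine stays on C5 throughout, and the methoxymethyl group stays on C4. C2 and C7 are the two methylene ends of the bromodiene, C4 and O9 are the carbonyl atoms of the aldehyde, so a ring closes; the product `COC[C@@H]1CC=C(Br)CO1` holds a ring of six atoms with one oxygen in it. At the saddle point the reacting atoms form a ring of six atoms, and its shape is exo.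

The saddle point and the minima on both sides were optimised at B3LYP-D3(BJ)/def2-SVP in the gas phase; every other level is a single point on those geometries. What is open, then: how high is the barrier at the level of the optimisation, what does each further level make of it, and how does the reaction energy come out at each?

As to the convention, energies are given in electronic energy at B3LYP-D3(BJ)/def2-SVP in the gas phase, unless something else is named, and a barrier is counted from the separated molecules. For the level of the optimisation itself the calculation finds a barrier in electronic energy above the separated molecules at B3LYP-D3(BJ)/def2-SVP in the gas phase that comes to 20.2 kcal/mol. Beside it stands a reaction energy in electronic energy between the separate, relaxed molecules of the two sides at B3LYP-D3(BJ)/def2-SVP in the gas phase that comes to -30.3 kcal/mol.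

Next comes the level named with the other basis set, which yields a barrier in electronic energy above the separated molecules at B3LYP-D3(BJ)/6-31G(d)//B3LYP-D3(BJ)/def2-SVP in the gas phase that comes to 18.9 kcal/mol. As for the shift, set against B3LYP-D3(BJ)/def2-SVP, B3LYP-D3(BJ)/6-31G(d)//B3LYP-D3(BJ)/def2-SVP lowers the barrier, counted from the separated molecules, by 1.3 kcal/mol, both in electronic energy in the gas phase. The two sides are separated here by a reaction energy in electronic energy between the separate, relaxed molecules of the two sides at B3LYP-D3(BJ)/6-31G(d)//B3LYP-D3(BJ)/def2-SVP in the gas phase that comes to -30.6 kcal/mol.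

The third level in turn has a barrier in electronic energy above the separated molecules at PBE0-D3(BJ)/def2-TZVP//B3LYP-D3(BJ)/def2-SVP in the gas phase that comes to 20.7 kcal/mol. Set against B3LYP-D3(BJ)/def2-SVP, PBE0-D3(BJ)/def2-TZVP//B3LYP-D3(BJ)/def2-SVP moves the barrier, counted from the separated molecules, by 0.4 kcal/mol, which counts as about the same, both in electronic energy in the gas phase. Its companion is a reaction energy in electronic energy between the separate, relaxed molecules of the two sides at PBE0-D3(BJ)/def2-TZVP//B3LYP-D3(BJ)/def2-SVP in the gas phase that comes to -33.8 kcal/mol.

The fourth level shows a barrier in electronic energy above the separated molecules at ωB97X-D/def2-SVP//B3LYP-D3(BJ)/def2-SVP in the gas phase that comes to 23.5 kcal/mol, and set against B3LYP-D3(BJ)/def2-SVP, ωB97X-D/def2-SVP//B3LYP-D3(BJ)/def2-SVP raises the barrier, counted from the separated molecules, by 3.3 kcal/mol, both in electronic energy in the gas phase. For the whole step it returns a reaction energy in electronic energy between the separate, relaxed molecules of the two sides at ωB97X-D/def2-SVP//B3LYP-D3(BJ)/def2-SVP in the gas phase that comes to -36.1 kcal/mol.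

The remaining level comes out with a barrier in electronic energy above the separated molecules at ωB97M-V/def2-TZVP//B3LYP-D3(BJ)/def2-SVP in the gas phase that comes to 25.5 kcal/mol. With it goes a reaction energy in electronic energy between the separate, relaxed molecules of the two sides at ωB97M-V/def2-TZVP//B3LYP-D3(BJ)/def2-SVP in the gas phase that comes to -30.8 kcal/mol. Set against B3LYP-D3(BJ)/def2-SVP, ωB97M-V/def2-TZVP//B3LYP-D3(BJ)/def2-SVP raises the barrier, counted from the separated molecules, by 5.3 kcal/mol, both in electronic energy in the gas phase.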